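The bonds that have to be made and broken can be read off `CCO[C:1]1=[C:7](OC)[CH2:4][S:2](=O)(=O)[CH2:3]1>>CCO[C:1]([C:7](OC)=[CH2:4])=[CH2:3].O=[S:2]=O`. C4-S2 breaks and C3-S2 breaks, and no atoms that stand apart in the reactant become bonded to each other. The other changes lie along the carbon skeleton: C4-C7 rises to a double bond, C1-C3 rises to a double bond and C7-C1 drops to a single bond. The reactant `CCO[C:1]1=[C:7](OC)[CH2:4][S:2](=O)(=O)[CH2:3]1` is a five-membered ring of C1, C7, C4, S2 and C3. C1 and C7 carry the ring's carbon-carbon double bond; C1 bears an ethoxy group and C7 a methoxy group. C3 is the methylene carbon on C1, C4 is the methylene carbon on C7, and S2 bridges these two methylene carbons and carries two doubly bonded oxygen atoms. Three electron pairs take part in the change as drawn: the two in the carbon-sulfur bonds and the one in the second bond between C1 and C7. Two of them end up as the second bonds of the two carbon-carbon double bonds of the product, and the third stays on S2 as a lone pair. S2 departs with its two oxygen atoms as sulfur dioxide, `O=S=O`. The four remaining carbons form an open chain, C3, C1, C7, C4, which is the diene `[CH2:4]=[C:7](OC)[C:1](=[CH2:3])OCC`: C3 and C4 are its methylene ends, and C1 and C7 are its inner carbons, still bearing the ethoxy and methoxy groups. One molecule gives two, and the change runs through one saddle point on the computed path. How high is that saddle point?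

No structure was relaxed in a solvent: each number there rests on single points at the gas-phase geometries and is set against the gas phase; energies are electronic, at B3LYP-D3(BJ)/def2-SVP, the barrier counted from the minimum at the reactant end of the path; 0.5 kcal/mol or less counts as about the same. The calculation finds a barrier of 16.7 kcal/mol in the gas phase for this step. S2 carries the same two oxygen atoms at both ends of this path. In the conductor-like model acetonitrile lowers the barrier by 0.1 kcal/mol and toluene leaves it unchanged to the tenth of a kcal/mol: both count as about the same as in the gas phase. In SMD acetonitrile leaves the barrier unchanged to the tenth of a kcal/mol and toluene raises it by 0.3 kcal/mol: both count as about the same as in the gas phase. For each solvent the two continuum models, the conductor-like one and SMD, give barriers within 0.5 kcal/mol of each other. The charges are IAO charges. The labelled atoms are the ring atoms C1, C7, C4, S2 and C3 as drawn, and at them C4-S2 breaks, C3-S2 breaks, C4-C7 rises to a double bond, C1-C3 rises to a double bond and C7-C1 drops to a single bond. The labelled atoms bear 0.46 e less charge, whatever its sign, at the transition state than at the reactant end of the path. In every 100 steps computed alike whose labelled atoms bear over 0.10 e less charge, signs aside, at the transition state, acetonitrile in the conductor-like model lowers the barrier in 31, raises it in 32 and leaves it about the same in 37: this step belongs to the 37 with about the same barrier; in SMD acetonitrile leaves this step's barrier about the same. On the same geometries the more reliable ωB97M-V/def2-TZVP gives this step a gas-phase barrier of 32.0 kcal/mol.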